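At the saddle point of this step, how far has each new bond come? The reaction is `C=C[N:4]=[N+:8]=[N-:5].C[C:7]#[C:2]C1OCCO1>>C=C[n:4]1[n:8][n:5][c:7](C)[c:2]1C1OCCO1`. The step drawn here, read from left to right, is a 1,3-dipolar cycloaddition of an azide to an alkyne. Partner A is `C=C[N:4]=[N+:8]=[N-:5]`, which bears N4, N5 and N8, and partner B is `C[C:7]#[C:2]C1OCCO1`, which bears C2 and C7. In partner A a chain of three nitrogen atoms runs from N4 through N8 to N5; N8 carries the formal positive charge, N5 carries the formal negative charge, and N4 bears the vinyl group. Partner B has a carbon-carbon triple bond between C2 and C7. C7 bears a methyl group. C2 is joined to a ring carbon that lies between two oxygen atoms. That ring has five members and stays intact in the drawn product.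

The product holds a new five-membered ring of three nitrogen atoms and two carbon atoms. Two bonds form to close it: N4-C2 and N5-C7. The substituted nitrogen N4 meets the carbon bearing the oxygen ring, and the terminal nitrogen N5 meets the carbon bearing the methyl group. The central atom N8 gains no new partner in the drawing. Does one of the new bonds run ahead of the other at the saddle point? Where between the two ends of the path does that point lie? Which partner gives up electrons? How high is the barrier?

The optimised saddle point has a single imaginary frequency of 357i cm-1. Its geometry has 2.22 Å for N4-C2 and 2.17 Å for N5-C7 at the transition state. In the product the same atoms stand at an N4-C2 distance of 1.37 Å at the product end of the path and an N5-C7 distance of 1.37 Å. The next measure is the bond order. Charges are IAO charges and bond orders are Wiberg bond orders in the IAO basis, at B3LYP-D3(BJ)/def2-SVP. The saddle point has an N4-C2 bond order of 0.25 at the transition state and an N5-C7 bond order of 0.29. Within the partners, the same structure has an N8-N5 bond order of 2.12 and a C2-C7 bond order of 2.47. N4-C2 has covered 21% of the way to its product bond order, and N5-C7 has covered 22% of the way to its product bond order. N5-C7 and N4-C2 are about equally far along at the transition state, with a synchronicity of 0.96 at the transition state. On average the two forming bonds stand at 21% of their change in bond order at the transition state, and the transition state is early. The path runs in one stage. As for the electrons, partner B has given up 0.04 e of charge at the transition state, and partner A has taken up 0.04 e of charge at the transition state.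

The height of the step and its end point remain. What follows is electronic energy at ωB97M-V/def2-TZVP on geometries from B3LYP-D3(BJ)/def2-SVP in the gas phase, with each barrier counted from the complex of the two partners, wherever nothing else is named. Reaching the saddle point takes a 23.4 kcal/mol barrier at ωB97M-V/def2-TZVP//B3LYP-D3(BJ)/def2-SVP in the gas phase, in electronic energy, above the complex of the two partners. The step ends with a reaction energy of -68.0 kcal/mol at ωB97M-V/def2-TZVP//B3LYP-D3(BJ)/def2-SVP in the gas phase, in electronic energy, between the minima at the two ends of the path.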